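Which groups stand on the reacting atoms? The step is drawn as `N[CH:8]=[CH2:4].NO[CH:9]=O>>NO[C:9](=O)[CH2:4][CH2:8]N`. One molecule is an ethene with one amino group: C8 bears that amino group and one hydrogen, and C4 is the methylene end of the double bond. The other is the formate ester of hydroxylamine: C9 bears H9, a carbonyl oxygen and an ester oxygen, and this ester oxygen carries an amino group. What changes in this step is this: a carbon-carbon bond forms, a carbon-hydrogen bond forms, a carbon-hydrogen bond breaks and a carbon-carbon double bond becomes a single bond; the class of this step holds steps that start from two molecules, taken from a public data set and computed anew, that share one pattern of such changes with it. For the class it counts which bonds change and which of them share an atom, nothing else in the molecules; no member has more than 10 non-hydrogen atoms.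

Which atoms take new partners? C9-H9 breaks, and H9 passes to C8, the carbon with the amino group, where C8-H9 forms. C4-C9 forms between the two molecules, at the methylene end of the double bond. C4-C8 drops to a single bond. At the saddle point the reacting atoms C4, C8, C9 and H9 form a ring of four atoms.

What is new in the product? It is an open chain with one new carbon-carbon bond and one new carbon-hydrogen bond. The ester carbon C9 now bears C4 where H9 stood. C4 is a methylene link between C9 and C8, and C8 is a methylene group that carries the amino group and has the former H9 as its second hydrogen.

On geometries from B3LYP-D3(BJ)/def2-SVP throughout: electronic energies in the gas phase, with barriers from the separated molecules. +4.2 kcal/mol: by so much this step's barrier moves from B3LYP-D3(BJ)/def2-SVP, 43.9 kcal/mol, to ωB97M-V/def2-TZVP, 48.1 kcal/mol. Its class, 86 steps computed alike, has a median of +3.6 kcal/mol for that change, with eight of ten from +1.1 kcal/mol to +5.8 kcal/mol: this step lies inside that span. For a next step computed alike expect the barrier at ωB97M-V/def2-TZVP within 2.5 kcal/mol of its barrier at B3LYP-D3(BJ)/def2-SVP plus the class's median: in the class itself that held for eight of ten or more of the steps. This step's own barriers, 43.9 kcal/mol at B3LYP-D3(BJ)/def2-SVP and 48.1 kcal/mol at ωB97M-V/def2-TZVP, differ by 4.2 kcal/mol; once the median is added the distance is 0.6 kcal/mol (the sum: 47.5 kcal/mol): within the allowance. This step is itself among the 86 steps counted.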